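At the reactant end of the path, before any bond has started to change, there are two separate molecules, and the step drawn from them is `[CH:7]#[N+:3][NH-:2].C[C:9]#[C:5]c1ccc(Br)cc1>>C[c:9]1[cH:7][n:3][nH:2][c:5]1-c1ccc(Br)cc1`.

The step drawn here, read from left to right, is a 1,3-dipolar cycloaddition of a nitrile imine to an alkyne.

Start with the chain of three atoms in `[CH:7]#[N+:3][NH-:2]`. C7 carries one hydrogen and is triply bonded to N3, which bears the positive formal charge. N2 carries one hydrogen and bears the negative formal charge. The partner `C[C:9]#[C:5]c1ccc(Br)cc1` holds a triple bond between C9 and C5, with the methyl group on C9 and the para-bromophenyl group on C5.

Two bonds form, C7-C9 and N2-C5. The ends of the chain are the atoms that take up the new bonds, and the two carbons of the triple bond are their partners. The drawn product `C[c:9]1[cH:7][n:3][nH:2][c:5]1-c1ccc(Br)cc1` has a ring of five atoms. Going round it, C7 is joined to C9, C9 to C5, C5 to N2, N2 to N3 and N3 back to C7. Three of these ring atoms come from one partner and two from the other. The methyl group stays on C9, the para-bromophenyl group stays on C5, and N2 and C7 each keep their hydrogen. The formal charges on N3 and N2 are gone from the drawing.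

Energies and bond orders come into the story from here on. The level is B3LYP-D3(BJ)/def2-SVP in the gas phase, the energies are given in electronic energy and a barrier is counted from the complex of the two partners, unless something else is named. By bond order is meant the Wiberg bond order in the IAO basis, by charge the IAO charge. Where does the transition state lie?

The transition state is reached at 19% of the stretch of the path in which the bonds change. How high does the path stand there?

The climb comes to a barrier of 14.2 kcal/mol at B3LYP-D3(BJ)/def2-SVP in the gas phase, in electronic energy, above the complex of the two partners. Beside it stands a barrier of 15.2 kcal/mol at ωB97M-V/def2-TZVP//B3LYP-D3(BJ)/def2-SVP in the gas phase, in electronic energy, above the complex of the two partners. What distances do C7-C9 and N2-C5 have at this place?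

At 19% of the stretch of the path in which the bonds change, the electronic energy at B3LYP-D3(BJ)/def2-SVP in the gas phase is 14.2 kcal/mol above the complex of the two partners, with C7-C9 at 2.30 Å (bond order 0.24), N2-C5 at 2.48 Å (0.17). How far have the two forming bonds come by their bond orders?

Early or late is judged here by the bond orders: on average the two forming bonds have come 16% of their way at the transition state (early under 40%, late over 60%), which makes it early; the place on the way, in per cent of the stretch, is a second measure.

Along the path the bonds change in one stage. How do C7-C9 and N2-C5 stand near the close of the stretch in which they change?

At 99% of the stretch of the path in which the bonds change, the electronic energy at B3LYP-D3(BJ)/def2-SVP in the gas phase is 82.2 kcal/mol below the complex of the two partners, with C7-C9 at 1.44 Å (bond order 1.27), N2-C5 at 1.46 Å (1.15). From the point at 99% of that stretch the energy has 17.5 kcal/mol yet to fall to the minimum at the product end of the path. The whole step has a reaction energy of -99.7 kcal/mol at B3LYP-D3(BJ)/def2-SVP in the gas phase, in electronic energy, between the minima at the two ends of the path.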